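`Fc1ccccc1/[N:3]=[CH:6]/[O:9][c:1]1ccccc1>>Fc1ccccc1[N:3]([CH:6]=[O:9])[c:1]1ccccc1`

`c1cc[c:1]([O:9]/[CH:6]=[N:3]/c2ccco2)cc1>>c1cc[c:1]([N:3](c2ccco2)[CH:6]=[O:9])cc1`

Read from left to right, both reactions drawn here are of one class: each is a Chapman rearrangement.

One group is all that separates the two structures: the substituent on N3, a 2-fluorophenyl group in the 2-fluorophenyl member and a 2-furyl group in the 2-furyl member. The rest of the two reactants is shared. Each reactant is an aryl imidate built on a chain of three atoms, N3, C6 and O9. N3 is double-bonded to C6, C6 carries one hydrogen and a single bond to O9, and O9 holds an unsubstituted phenyl ring through its ring carbon C1.

The bond changes are shared too, and I write them once for both members. C1-N3 forms and C1-O9 breaks: the phenyl ring leaves O9 and lands on N3. Along the chain, O9-C6 rises to a double bond and C6-N3 drops to a single bond.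

Now the position of the changed group. It is bonded directly to N3, an atom that gains a bond in this rearrangement, and it stays there from reactant to product. The 2-fluorophenyl group is a six-membered carbon ring with fluorine on the ring carbon next to the one attached to nitrogen. The 2-furyl group is a five-membered ring with one ring oxygen, attached to nitrogen through the ring carbon next to that oxygen. Each product is a formamide: N3 carries the phenyl ring, the changed group and a formyl group made of C6 and O9, with C6 still holding its hydrogen.

Each structure is the one optimised in the gas phase, and the solvent model is laid on it by a single point; all barriers here are electronic energies from one level, B3LYP-D3(BJ)/def2-SVP; the two barriers have one kind of zero: the reactant at its lowest located minimum; gaps of 1.0 kcal/mol or less are left uncalled.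

The barriers in the gas phase are 43.1 kcal/mol for the 2-fluorophenyl member and 47.7 kcal/mol for the 2-furyl member: the 2-fluorophenyl member has the lower one, by 4.6 kcal/mol.

For the 2-fluorophenyl member the barrier in a conductor-like polarizable continuum model of toluene is 42.7 kcal/mol, for the 2-furyl member it is 47.0 kcal/mol; the 2-fluorophenyl member's is the lower by 4.3 kcal/mol.

The barriers move by -0.4 kcal/mol for the 2-fluorophenyl member and by -0.7 kcal/mol for the 2-furyl member between the gas phase and the conductor-like model of toluene: the gap (the 2-furyl member's barrier less the 2-fluorophenyl member's) goes from +4.6 kcal/mol to +4.3 kcal/mol and so moves by 0.3 kcal/mol.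

With 178 pairs of 132 reactions of this class counted, the median size of a barrier's move is 1.1 kcal/mol, that of a gap's move 0.4 kcal/mol; 0.8 kcal/mol or less holds for eight of ten gaps; counted over the 99 pairs whose gap is called in the gas phase: the same order in the conductor-like model of toluene in 85, the other order in none, too close to call in 14; this pair is one of those counted.

For a further pair of this class, take the gap in the gas phase as the estimate of the gap in the conductor-like model of toluene, usually to within 0.8 kcal/mol; the barriers themselves move at least twice as far: 1.1 kcal/mol in the median against 0.4 kcal/mol; these numbers are on the change of medium alone, not on how true the continuum model is.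

For this pair the gap's move is 0.3 kcal/mol: within the 0.8 kcal/mol of eight in ten; the 2-fluorophenyl member has the lower barrier in the gas phase and in the conductor-like model of toluene alike: the order holds.

How often such an estimate holds was counted on some computed cases of the class; for further cases it may hold less often.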